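In `C/[N:8]=[C:6](\N)[C:5](=O)[C@@H:7](C)O>>C[N:8]1[C:5](=O)[C@@:6]1(N)[C@@H:7](C)O` two bonds have to form, C7-C6 and C5-N8, and one has to break, C7-C5. C6-N8 drops to a single bond. Read from the structures, the carbon C7, with its methyl and hydroxyl groups, leaves the carbonyl carbon C5 and moves to C6, the carbon that carries the amino group. N8, with its methyl group, closes onto C5. C5 and C6 stay joined, so the product `C[C@@H:7](O)[C@:6]1(N)[C:5](=O)[N:8]1C` has a three-membered ring of N8, C5 and C6, and C5 remains a carbonyl carbon.

The saddle point and the minima on both sides were optimised at B3LYP-D3(BJ)/def2-SVP in the gas phase, and at the saddle point the reacting atoms form a ring of four atoms. Every other level here is a single point on those geometries. What does it cost to reach that saddle point? How far does the number differ from level to level, and in which direction does each level shift it? And what energy separates the two ends of the path?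

Unless something else is named, an energy here is an electronic energy at B3LYP-D3(BJ)/def2-SVP in the gas phase, and a barrier is counted from the minimum at the reactant end of the path. The shifts come ahead of the barriers themselves. In the calculation, set against B3LYP-D3(BJ)/def2-SVP, B3LYP/def2-SVP//B3LYP-D3(BJ)/def2-SVP raises the barrier, counted from the minimum at the reactant end of the path, by 1.5 kcal/mol, both in electronic energy in the gas phase. Next, set against B3LYP-D3(BJ)/def2-SVP, M06-2X/def2-TZVP//B3LYP-D3(BJ)/def2-SVP raises the barrier, counted from the minimum at the reactant end of the path, by 1.8 kcal/mol, both in electronic energy in the gas phase. Last of the three, set against B3LYP-D3(BJ)/def2-SVP, ωB97M-V/def2-TZVP//B3LYP-D3(BJ)/def2-SVP raises the barrier, counted from the minimum at the reactant end of the path, by 4.8 kcal/mol, both in electronic energy in the gas phase.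

Now the barriers, in the same order. Carrying C7 over from C5 to C6 costs a barrier of 89.1 kcal/mol in electronic energy above the minimum at the reactant end of the path at B3LYP-D3(BJ)/def2-SVP in the gas phase. The same passage of C7 comes out with a barrier of 90.6 kcal/mol in electronic energy above the minimum at the reactant end of the path at B3LYP/def2-SVP//B3LYP-D3(BJ)/def2-SVP in the gas phase. The saddle point next shows a barrier of 90.9 kcal/mol in electronic energy above the minimum at the reactant end of the path at M06-2X/def2-TZVP//B3LYP-D3(BJ)/def2-SVP in the gas phase. For the closing of N8 onto C5 and the passage of C7 in the same step, the calculation has a barrier of 93.9 kcal/mol in electronic energy above the minimum at the reactant end of the path at ωB97M-V/def2-TZVP//B3LYP-D3(BJ)/def2-SVP in the gas phase.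

Then the two ends of the path, the open-chain reactant `C/N=C(\N)C(=O)[C@@H](C)O` and the ring product. The pair has a reaction energy in electronic energy between the minima at the two ends of the path at B3LYP-D3(BJ)/def2-SVP in the gas phase that comes to 30.1 kcal/mol. Next comes a reaction energy in electronic energy between the minima at the two ends of the path at B3LYP/def2-SVP//B3LYP-D3(BJ)/def2-SVP in the gas phase that comes to 30.5 kcal/mol. The ring product then shows a reaction energy in electronic energy between the minima at the two ends of the path at M06-2X/def2-TZVP//B3LYP-D3(BJ)/def2-SVP in the gas phase that comes to 28.8 kcal/mol. The series ends with a reaction energy in electronic energy between the minima at the two ends of the path at ωB97M-V/def2-TZVP//B3LYP-D3(BJ)/def2-SVP in the gas phase that comes to 30.2 kcal/mol.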